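`C=C[CH2:4][CH2:5][O:9][C:6](SC)=[S:2]>>C=C[CH:4]=[CH2:5].CS[C:6](=[O:9])[SH:2]`

`CS[C:6](=[S:2])[O:9][CH2:5][CH2:4]C(F)(F)F>>CS[C:6]([SH:2])=[O:9].FC(F)(F)[CH:4]=[CH2:5]`

One class holds both reactions shown: taken from left to right as drawn, either one is a Chugaev elimination.

Both reactions use the same six named atoms: H4, C4, C5, O9, C6 and S2. On the left-hand side of each stands one molecule: a thiocarbonyl unit with C6 double-bonded to S2 and carrying a methylthio group, joined through O9 to C5 of a carbon chain. C4 is the next carbon along that chain and carries H4. On the right-hand side stand two molecules: an alkene that holds C4 and C5, and a small carbonyl compound that holds C6, O9, S2 and H4. The H4-S2 bond is new. H4-C4 and C5-O9 are gone. C4-C5 rises to a double bond, O9-C6 rises to a double bond, and C6-S2 drops to a single bond. The one change between the two reactions is the group on C4. In the but-3-enyl member it is a vinyl group, and the alkene on the right-hand side is butadiene. In the 3,3,3-trifluoropropyl member it is a trifluoromethyl group, and the alkene on the right-hand side is trifluoropropene. On both sides of each reaction, this group sits directly on C4, an atom whose bonds change.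

The four reaction energies are electronic energies, computed at B3LYP-D3(BJ)/def2-SVP; for both members the reaction energy is taken between the separate, relaxed molecules of the two sides, right-hand side less left-hand side; a difference of 1.0 kcal/mol or less is too close to call; above that, the lower reaction energy is the more negative or less positive one; the four numbers rest on the structures optimised in the gas phase.

Taken in the gas phase, the reaction energy is 9.6 kcal/mol in the but-3-enyl member's case and 17.1 kcal/mol in the 3,3,3-trifluoropropyl member's: the but-3-enyl member is lower in reaction energy by 7.5 kcal/mol.

The but-3-enyl member's reaction energy in a conductor-like polarizable continuum model of acetonitrile amounts to 9.2 kcal/mol, the 3,3,3-trifluoropropyl member's to 17.0 kcal/mol; the but-3-enyl member's reaction energy is the lower of the two, by 7.8 kcal/mol.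

The difference, the 3,3,3-trifluoropropyl member's reaction energy less the but-3-enyl member's, is what a formal exchange would cost or give: the 3,3,3-trifluoropropyl member's reaction forwards together with the but-3-enyl member's backwards.

Between the gas phase and the conductor-like model of acetonitrile the shifts in reaction energy are -0.4 kcal/mol for the but-3-enyl member, -0.1 kcal/mol for the 3,3,3-trifluoropropyl member; that takes the difference from +7.5 kcal/mol to +7.8 kcal/mol: a change of 0.3 kcal/mol.

Within the class (75 counted pairs from 92 reactions), a pair's difference changes by a median of 0.5 kcal/mol, against 0.9 kcal/mol for a reaction energy alone, both as sizes; in eight pairs out of ten the change is 1.0 kcal/mol or less; for the 61 pairs that can be ranked in the gas phase, the ranking in the conductor-like model of acetonitrile is the same in 57, reversed in none and too close to call in 4; that count includes this pair.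

Looking ahead to the next pair of this class, take the difference in the conductor-like model of acetonitrile to be its value in the gas phase: within 1.0 kcal/mol of that value eight times out of ten; in 57 of the 61 ranked pairs the lower member stays the same; the 0.5 kcal/mol of a difference compares with 0.9 kcal/mol for a reaction energy on its own: larger, though not double; the accuracy of the continuum model is not what these counts test.

Held against that rule, this pair's difference changes by 0.3 kcal/mol, within the rule's 1.0 kcal/mol; the ranking is the same both times: the but-3-enyl member lies lower in the gas phase and in the conductor-like model of acetonitrile.

How often such an estimate holds was counted on some computed cases of the class; for further cases it may hold less often.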